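The fluoro member is `C[C:6]1(C)[O:4][CH:5]=[C:1]1F>>C[C:6](C)=[C:1](F)[CH:5]=[O:4]`, and the 4-methoxyphenyl member is `COc1ccc([C:1]2=[CH:5][O:4][C:6]2(C)C)cc1>>COc1ccc([C:1]([CH:5]=[O:4])=[C:6](C)C)cc1`. One class holds both reactions shown: taken from left to right as drawn, either one is a four-electron ring opening of a 2H-oxete.

Both left-hand sides hold the same four-membered ring of one oxygen and three carbons. Its atoms run O4, C5, C1, C6: C5 carries a hydrogen and a double bond to C1, and C6 carries two methyl groups. Both right-hand sides hold an unsaturated aldehyde, an open chain that runs C6, C1, C5, O4. The bond changes are the same in the two reactions. O4-C6 breaks, and the ring is gone with it. C1-C6 rises to a double bond. O4-C5 rises to a double bond, the carbonyl of the aldehyde. C5-C1 drops to a single bond. The one group that differs stands on C1: a fluorine atom in the fluoro member, a benzene ring bearing a methoxy group in the 4-methoxyphenyl member. On each side of each reaction this group is bonded directly to C1, an atom whose bonds change. In the 4-methoxyphenyl member a ring carbon is the atom bonded to C1, and the methoxy group stands further off, on the ring carbon opposite it.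

One definition serves both members: right-hand side less left-hand side, taken between the reactant and the product, each at its lowest located minimum; reactants and products keep their gas-phase structures, and the solvent model is applied to these in a single-point calculation; the level B3LYP-D3(BJ)/def2-SVP and electronic energy are common to the four reaction energies; reaction energies are ranked with their signs, the more negative being the lower, and not ranked at 1.0 kcal/mol or less apart. The fluoro member has a reaction energy of -32.5 kcal/mol in the gas phase, the 4-methoxyphenyl member one of -19.6 kcal/mol: the fluoro member is lower in reaction energy by 12.9 kcal/mol. For the reaction energy in a conductor-like polarizable continuum model of acetonitrile the calculation returns -33.0 kcal/mol for the fluoro member and -19.7 kcal/mol for the 4-methoxyphenyl member; the fluoro member's reaction energy is the lower of the two, by 13.3 kcal/mol. The difference, the 4-methoxyphenyl member's reaction energy less the fluoro member's, is what a formal exchange would cost or give: the 4-methoxyphenyl member's reaction forwards together with the fluoro member's backwards. On going from the gas phase to the conductor-like model of acetonitrile the reaction energy of the fluoro member shifts by -0.5 kcal/mol, the one of the 4-methoxyphenyl member by -0.1 kcal/mol; that takes the difference from +12.9 kcal/mol to +13.3 kcal/mol: a change of 0.4 kcal/mol. From 264 reactions of this class 368 pairs were formed and counted: by size, reaction energies shift by 1.0 kcal/mol in the median and differences change by 0.6 kcal/mol; eight in ten differences change by no more than 1.1 kcal/mol; of 303 pairs with a lower member in the gas phase, that member is still the lower in the conductor-like model of acetonitrile in 289, the other one in none, and the call is too close in 14; that count includes this pair. In the case of one more pair from this class, take the difference as it stands in the gas phase and use that value in the conductor-like model of acetonitrile: eight pairs out of ten stay within 1.1 kcal/mol; of the 303 ranked pairs the ranking survives in 289; the 0.6 kcal/mol of a difference compares with 1.0 kcal/mol for a reaction energy on its own: larger, though not double; the accuracy of the continuum model is not what these counts test. For this pair the rule is off by 0.4 kcal/mol, a miss within the 1.1 kcal/mol that covers eight pairs in ten; and the fluoro member keeps the lower reaction energy from the gas phase to the conductor-like model of acetonitrile.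

How often such an estimate holds was counted on some computed cases of the class; for further cases it may hold less often.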